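`C[c:5]1o[c:2](O)[cH:4][c:9]1O`

The bonds to be made and broken lie among C2, C4, C5 and C9 in `C[c:5]1o[c:2](O)[cH:4][c:9]1O>>C[C:5]12O[C:2]1(O)[CH:4]=[C:9]2O`. The steps of one class all share one pattern of changing bonds between the same elements; in this step a carbon-carbon bond forms, an aromatic carbon-carbon bond becomes a double bond, two aromatic carbon-carbon bonds become single bonds and two aromatic carbon-oxygen bonds become single bonds; the members are steps that start from one molecule, taken from a public data set and computed anew. Of a structure only the changing bonds, and which of them have an atom in common, decide on membership; 10 non-hydrogen atoms is the largest member's size.

The starting molecule is a furan: a five-membered aromatic ring of one oxygen and four carbons, which run C2, C4, C9, C5 from one side of that oxygen to the other. C5 carries a methyl group and C2 carries a hydroxyl group, and both are bonded to the ring oxygen. C9 carries the second hydroxyl group, and C4, between C2 and C9, carries the ring's one hydrogen. In the drawn form of the ring, C2-C4 and C5-C9 are double bonds, C4-C9 is a single bond, and C2 and C5 have no bond between them. C2-C5 forms, and no bond on the list breaks outright. C2-C4 drops to a single bond, C5-C9 drops to a single bond, and C4-C9 rises to a double bond. The product is new in its rings: an epoxide shares C2-C5 with a cyclobutene. C2 now bears its hydroxyl group and C5 its methyl group on saturated carbons, while C4 bears its hydrogen and C9 its hydroxyl group at the new double bond.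

The two barriers are taken from the minimum at the reactant end of the path; one level serves throughout, B3LYP-D3(BJ)/def2-SVP in the gas phase, for geometries and harmonic frequencies too; in this class one molecule passes through the saddle point. The zero-point energy is the vibrational energy left at absolute zero; the saddle point's share less the starting point's is added to the electronic barrier. This step's barrier goes from 80.2 kcal/mol in electronic energy to 78.4 kcal/mol with zero-point energy: by -1.8 kcal/mol. -2.8 kcal/mol is the median correction over 57 of the class's steps, and -3.2 kcal/mol to -2.1 kcal/mol holds four in five of them; the step told here lies over that range. With only the electronic barrier of a further step in hand: take off 2.8 kcal/mol, keep 0.7 kcal/mol as margin; at least four of five counted steps lay inside. On this step the rule predicts 77.4 kcal/mol, the calculation finds 78.4 kcal/mol, 1.0 kcal/mol away, outside the margin.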